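`C/[N:2]=[C:4](\C1CC1)[N-:7][N+:6]#[C:9]C(F)F`

A: The methyl group sits on N2 and the difluoromethyl group on C9 in `C/[N:2]=[C:4](\C1CC1)[N-:7][N+:6]#[C:9]C(F)F>>C[n:2]1[c:4](C2CC2)[n:7][n:6][c:9]1C(F)F`. The cyclopropyl group stands on C4, which is bonded to both N2 and N7.

B: What else is drawn at those atoms?

A: N7 bears a formal minus and N6 a formal plus. C9 is triply bonded to N6, and N2 is doubly bonded to C4.

B: Which bonds have to change?

A: C9-N2 forms, and no bond breaks as drawn. The product carries a five-membered ring.

A: As drawn, from left to right, this step is a ring closure of an N-imidoyl nitrile imine to a 4H-1,2,4-triazole.

B: Then the open questions are these. How long is the new contact at the saddle point? What do the bonds around the closing ring look like there? Where does the structure lie between the two ends of the path?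

A: Take the distance. The optimised saddle point has C9-N2 at 2.46 Å at the transition state, and the new bond ends up as C9-N2 at 1.38 Å at the product end of the path.

B: Now the bonding in that structure.

A: Here the charges are IAO charges and the bond orders are of Wiberg's kind, in the IAO basis, at B3LYP-D3(BJ)/def2-SVP. The saddle point has C9-N2 with a bond order of 0.19 at the transition state, and C9-N2 has made 12% of its change in bond order.

B: And three of the other bonds of the ring, the ones drawn with a changing pattern?

A: The same structure shows C9-N6 with a bond order of 2.12, C4-N2 with a bond order of 1.75 and N7-C4 with a bond order of 1.07.

B: Where does that place it on the path?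

A: The saddle point is early.

B: What do the two ends of the new bond carry? Does charge shift between them on the way up?

A: At the carbon end, the calculation finds -0.04 e on C9 at the reactant end of the path and 0.02 e on C9 at the transition state. At the nitrogen end, it has -0.34 e on N2 at the reactant end of the path and -0.32 e on N2 at the transition state.

B: How high is the climb?

A: For the energies, energies are given in electronic energy at ωB97M-V/def2-TZVP//B3LYP-D3(BJ)/def2-SVP in the gas phase and a barrier is counted from the reactant at its lowest located minimum, unless something else is named. The ring closure has a barrier that comes to 3.8 kcal/mol above the reactant at its lowest located minimum, in electronic energy at ωB97M-V/def2-TZVP//B3LYP-D3(BJ)/def2-SVP in the gas phase.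

B: And where does the step end?

A: It ends with a reaction energy of -70.8 kcal/mol between the reactant and the product, each at its lowest located minimum, in electronic energy at ωB97M-V/def2-TZVP//B3LYP-D3(BJ)/def2-SVP in the gas phase.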